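Start with what sits where in `Fc1ccc([C:3]2=[C:8](C(F)(F)F)[CH2:9][N:7]=[N:4][CH2:6]2)cc1>>Fc1ccc([C:3]([C:8](C(F)(F)F)=[CH2:9])=[CH2:6])cc1.[N:7]#[N:4]`: a fluorophenyl group stands on C3, a trifluoromethyl group on C8, and the ring carbons C6 and C9 are methylene groups. The ring as drawn has six atoms. C6 is bonded to N4 and C9 to N7, and those two nitrogens are joined by a double bond. What has to happen to reach the right-hand side? C9-N7 and C6-N4 must break. C8-C3 drops to a single bond. C9-C8 rises to a double bond, and so does C3-C6. N4-N7 rises to a triple bond. The step drawn here, read from left to right, is a retro-Diels-Alder loss of dinitrogen from a 3,6-dihydropyridazine to a diene.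

The forecaster reasoned that a strong new triple bond and two weak carbon-nitrogen bonds should make the reaction strongly downhill. It thought that opening the ring into a conjugated diene would add to this. The forecaster expected a barrier lower than an all-carbon ring would have. It reasoned that the transition state would already share in the triple-bond stabilisation and that the nitrogen lone pairs would ease the departure. It judged that the two substituents would matter only slightly.

How high is the barrier, then, and what exactly is being counted? A number means nothing until that is settled: barriers are counted from the reactant at its lowest located minimum; unless something else is named they are given in electronic energy, in the gas phase, at ωB97M-V/def2-TZVP//B3LYP-D3(BJ)/def2-SVP. On those terms the calculation finds a 13.2 kcal/mol barrier in electronic energy above the reactant at its lowest located minimum at ωB97M-V/def2-TZVP//B3LYP-D3(BJ)/def2-SVP in the gas phase. The blind forecast of 27.0 kcal/mol for the barrier in electronic energy above the reactant at its lowest located minimum at ωB97M-V/def2-TZVP//B3LYP-D3(BJ)/def2-SVP in the gas phase was 13.8 kcal/mol too high.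

Is that bare figure the one to quote? Vibrations enter first, giving an 11.2 kcal/mol barrier in electronic energy with zero-point energy above the reactant at its lowest located minimum at ωB97M-V/def2-TZVP//B3LYP-D3(BJ)/def2-SVP in the gas phase. The enthalpy of activation is the enthalpy difference between the saddle point and the reactant, which adds thermal terms and a pressure-volume term to the vibrationally corrected energy. For that quantity the calculation reports an 11.4 kcal/mol barrier in enthalpy above the reactant at its lowest located minimum at ωB97M-V/def2-TZVP//B3LYP-D3(BJ)/def2-SVP in the gas phase. Free energy asks for two further choices: how the low modes are treated and which standard state applies. The harmonic treatment yields a 10.9 kcal/mol barrier in free energy (harmonic, 1 atm) above the reactant at its lowest located minimum at ωB97M-V/def2-TZVP//B3LYP-D3(BJ)/def2-SVP in the gas phase. Its counterpart at the other standard state is a 10.9 kcal/mol barrier in free energy (harmonic, 1 M) above the reactant at its lowest located minimum at ωB97M-V/def2-TZVP//B3LYP-D3(BJ)/def2-SVP in the gas phase. The alternative treatment of the low modes yields an 11.0 kcal/mol barrier in free energy (low modes after Grimme, 1 atm) above the reactant at its lowest located minimum at ωB97M-V/def2-TZVP//B3LYP-D3(BJ)/def2-SVP in the gas phase. Changing the standard state there gives an 11.0 kcal/mol barrier in free energy (low modes after Grimme, 1 M) above the reactant at its lowest located minimum at ωB97M-V/def2-TZVP//B3LYP-D3(BJ)/def2-SVP in the gas phase.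

And the method itself: what happens when the geometries stay and only the energy evaluation changes? On the geometries optimised at B3LYP-D3(BJ)/def2-SVP, the saddle point's and those of the minima on both sides, the barrier in electronic energy above the reactant at its lowest located minimum in the gas phase comes to 10.9 kcal/mol at B3LYP-D3(BJ)/def2-SVP, 9.0 kcal/mol at B3LYP-D3(BJ)/def2-TZVP, 13.0 kcal/mol at M06-2X/6-31G(d), 12.1 kcal/mol at M06-2X/def2-TZVP and 13.2 kcal/mol at ωB97M-V/def2-TZVP. Taken one at a time, going from B3LYP-D3(BJ)/def2-SVP to B3LYP-D3(BJ)/def2-TZVP//B3LYP-D3(BJ)/def2-SVP, in electronic energy in the gas phase, lowers the barrier, counted from the reactant at its lowest located minimum, by 1.8 kcal/mol. Next, going from B3LYP-D3(BJ)/def2-SVP to M06-2X/6-31G(d)//B3LYP-D3(BJ)/def2-SVP, in electronic energy in the gas phase, raises the barrier, counted from the reactant at its lowest located minimum, by 2.1 kcal/mol. Likewise, going from B3LYP-D3(BJ)/def2-SVP to M06-2X/def2-TZVP//B3LYP-D3(BJ)/def2-SVP, in electronic energy in the gas phase, raises the barrier, counted from the reactant at its lowest located minimum, by 1.2 kcal/mol.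

What of a surrounding medium? Going from the gas phase to the SMD (solvation model based on density) continuum model of toluene at B3LYP-D3(BJ)/def2-SVP, in electronic energy, raises the barrier, counted from the reactant at its lowest located minimum, by 1.6 kcal/mol. Going from the gas phase to a conductor-like polarizable continuum model of acetonitrile at B3LYP-D3(BJ)/def2-SVP, in electronic energy, raises the barrier, counted from the reactant at its lowest located minimum, by 1.8 kcal/mol. Going from the gas phase to the SMD (solvation model based on density) continuum model of acetonitrile at B3LYP-D3(BJ)/def2-SVP, in electronic energy, raises the barrier, counted from the reactant at its lowest located minimum, by 2.7 kcal/mol.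

Where does the step lead? The path ends with a -36.9 kcal/mol reaction energy in electronic energy between the minima at the two ends of the path at ωB97M-V/def2-TZVP//B3LYP-D3(BJ)/def2-SVP in the gas phase. The geometry's own level gives a -31.2 kcal/mol reaction energy in electronic energy between the minima at the two ends of the path at B3LYP-D3(BJ)/def2-SVP in the gas phase. The separated molecules give a -36.0 kcal/mol reaction energy in electronic energy between the separate, relaxed molecules of the two sides at ωB97M-V/def2-TZVP//B3LYP-D3(BJ)/def2-SVP in the gas phase. The blind forecast of -48.0 kcal/mol for the reaction energy in electronic energy between the separate, relaxed molecules of the two sides at ωB97M-V/def2-TZVP//B3LYP-D3(BJ)/def2-SVP in the gas phase was 12.0 kcal/mol too low.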